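Which bonds have to be made and which broken in `COC(=O)[c:2]1nc[cH:8][n:9][n:5]1.CC[C:7]#[CH:4]>>CC[c:7]1[c:2](C(=O)OC)nc[cH:8][cH:4]1.[N:9]#[N:5]`? C2-C7 and C8-C4 form, while C2-N5 and N9-C8 break.

What do the structures bring to these changes? The six-membered ring of the left-hand molecule has C2 and C8 at opposite corners, with N5 and N9 between them on one side, and C2 carries the ester group. In the other molecule, C7 carries the ethyl group, C4 carries a hydrogen, and a triple bond joins these two carbons. In the new six-membered ring on the right, C7 stands next to C2, which puts the ethyl group beside the ester group. The ring has one nitrogen left, and N5 and N9 leave bonded to each other as dinitrogen.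

What kind of step connects these two sides?

The step drawn here, read from left to right, is a Diels-Alder reaction of a triazine or pyridazine with an alkyne in which dinitrogen leaves in the same kinetic step. From the saddle point the path followed at this level leads down to the aromatic ring and dinitrogen and passes the bicyclic adduct's geometry without stopping at a minimum.

How high is the saddle point of this step, and how far does that number differ from level to level? The saddle point and the minima on both sides were optimised at B3LYP-D3(BJ)/def2-SVP, and every other level here is a single point on those geometries. Throughout, energies are given in electronic energy at B3LYP-D3(BJ)/def2-SVP in the gas phase, unless something else is named, and a barrier is counted from the separated molecules.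

What does each change of level do to the barrier? Take M06-2X/6-311+G(d,p) to begin with. Set against B3LYP-D3(BJ)/def2-SVP, M06-2X/6-311+G(d,p)//B3LYP-D3(BJ)/def2-SVP raises the barrier, counted from the separated molecules, by 3.1 kcal/mol, both in electronic energy in the gas phase.

The next level pairs another functional with the basis set of the geometry's own level. Set against B3LYP-D3(BJ)/def2-SVP, ωB97X-D/def2-SVP//B3LYP-D3(BJ)/def2-SVP raises the barrier, counted from the separated molecules, by 3.7 kcal/mol, both in electronic energy in the gas phase.

The last level keeps that functional and changes the basis set. Set against B3LYP-D3(BJ)/def2-SVP, ωB97X-D/def2-TZVP//B3LYP-D3(BJ)/def2-SVP raises the barrier, counted from the separated molecules, by 7.2 kcal/mol, both in electronic energy in the gas phase.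

And what are the barriers themselves? With the saddle point and the minima on both sides kept as optimised at B3LYP-D3(BJ)/def2-SVP, the barrier in electronic energy above the separated molecules in the gas phase comes to 16.4 kcal/mol at B3LYP-D3(BJ)/def2-SVP, 19.5 kcal/mol at M06-2X/6-311+G(d,p), 20.1 kcal/mol at ωB97X-D/def2-SVP and 23.6 kcal/mol at ωB97X-D/def2-TZVP.

What about the far end of the path, the energy between the two sides of the drawn step? The calculation arrives at a reaction energy of -102.6 kcal/mol at B3LYP-D3(BJ)/def2-SVP in the gas phase, in electronic energy, between the separate, relaxed molecules of the two sides. Then comes a reaction energy of -103.1 kcal/mol at M06-2X/6-311+G(d,p)//B3LYP-D3(BJ)/def2-SVP in the gas phase, in electronic energy, between the separate, relaxed molecules of the two sides. Beside it stands a reaction energy of -104.3 kcal/mol at ωB97X-D/def2-SVP//B3LYP-D3(BJ)/def2-SVP in the gas phase, in electronic energy, between the separate, relaxed molecules of the two sides. The series ends with a reaction energy of -102.8 kcal/mol at ωB97X-D/def2-TZVP//B3LYP-D3(BJ)/def2-SVP in the gas phase, in electronic energy, between the separate, relaxed molecules of the two sides.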